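What happens to the barrier of this cycloaddition when the ethoxycarbonyl group on the alkyne is exchanged for a methoxycarbonyloxy group?

Let us begin with the drawing, since everything can be read from there: `C/[N+:5]([CH2-:6])=[CH:2]/C.CCOC(=O)C[C:3]#[CH:9]>>CCOC(=O)C[C:3]1=[CH:9][C@@H:2](C)[N:5](C)[CH2:6]1`. The ylide `[CH2-:6]/[N+:5](C)=[CH:2]\C` has a bare methylene end at C6, a methyl group on N5 and a methyl group on C2. The alkyne `[CH:9]#[C:3]CC(=O)OCC` has a hydrogen on C9, and C3 bears a methylene group that carries the ethoxycarbonyl group. In the other member the alkyne is `[CH:9]#[C:3]COC(=O)OC`, where that same methylene group carries the methoxycarbonyloxy group. In both members C2-C9 and C6-C3 form and a ring of five atoms closes. The exchanged group therefore sits on no atom that gains a bond; it hangs from the carbon next to C3.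

What would one expect from the structures alone? The forecaster reasoned that neither group was conjugated with the triple bond. It thought the barrier would depend mainly on how well the alkyne could accept electron density. It argued that an oxygen on the methylene would be a stronger inductive acceptor than a carbonyl, whose oxygen is one bond further out. The forecaster expected the methoxycarbonyloxy member to have the lower barrier, and it guessed a gap in keeping with a remote inductive effect.

Here the level is ωB97M-V/def2-TZVP//B3LYP-D3(BJ)/def2-SVP in the gas phase, energies are told in electronic energy and a barrier is measured from the separated molecules, save where something else is named. On the direction of the change, the blind forecast that the methoxycarbonyloxy member would have the lower barrier holds: the barrier in electronic energy above the separated molecules at ωB97M-V/def2-TZVP//B3LYP-D3(BJ)/def2-SVP in the gas phase for the methoxycarbonyloxy member, -1.9 kcal/mol, is lower than that for the ethoxycarbonyl member, -0.2 kcal/mol. The blind forecast of 1.2 kcal/mol for the gap by which the methoxycarbonyloxy member would lie below the other, both barriers taken in electronic energy above the separated molecules at ωB97M-V/def2-TZVP//B3LYP-D3(BJ)/def2-SVP in the gas phase, came out 0.5 kcal/mol too small, which counts as a hit. Written as one difference between the members, the barrier in electronic energy above the separated molecules at ωB97M-V/def2-TZVP//B3LYP-D3(BJ)/def2-SVP in the gas phase of the methoxycarbonyloxy member lies 1.7 kcal/mol below that of the ethoxycarbonyl member.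

Now let us look inside each transition state. Bond orders are Wiberg bond orders in the IAO basis and charges are IAO charges, at B3LYP-D3(BJ)/def2-SVP. The exchanged group hangs from the carbon next to C3. The bonds to ask about are C6-C3 and then C2-C9. Taking them in the ethoxycarbonyl member, C2-C9 and C6-C3 are about equally far along at the transition state of the ethoxycarbonyl member. Setting the two members side by side, the two members are about the same in the share of its change in bond order that C2-C9 has made, the share of its change in bond order that C6-C3 has made, the charge on C2, the charge on C6, the charge on C9 and the charge on C3, all at the transition state. As for the position along the path, the transition state is early in both members.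

At the end of the step, with the ring closed, the reaction energy in electronic energy between the separate, relaxed molecules of the two sides at ωB97M-V/def2-TZVP//B3LYP-D3(BJ)/def2-SVP in the gas phase for the ethoxycarbonyl member, -87.1 kcal/mol, and that for the methoxycarbonyloxy member, -88.0 kcal/mol, are about the same. Finally, the barrier in electronic energy above the separated molecules at B3LYP-D3(BJ)/def2-SVP in the gas phase for the ethoxycarbonyl member, -3.1 kcal/mol, is higher than that for the methoxycarbonyloxy member, -4.6 kcal/mol.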